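`[F:4][C:2][F:3].CC(C)(c1cccc(F)c1)[C:7]#[CH:5]`

Before any energy, what do the drawings themselves settle? The carbene `[F:4][C:2][F:3]` has two fluorines on C2 and nothing else. Each alkyne carries a hydrogen on its end carbon C5, and its inner carbon C7 is joined to a quaternary carbon with two methyl groups. That much is common to `[CH:5]#[C:7]C(C)(C)c1cccc(F)c1` and `[CH:5]#[C:7]C(C)(C)CC`. What differs is the remaining group on the quaternary carbon: a 3-fluorophenyl group in one member, an ethyl group in the other. The change sits one atom away from C7 and stands on neither reacting alkyne carbon. The products, `CC(C)([C:7]1=[CH:5][C:2]1([F:4])[F:3])c1cccc(F)c1` and `CCC(C)(C)[C:7]1=[CH:5][C:2]1([F:4])[F:3]`, each hold a three-membered ring. C2-C5 and C2-C7 are the two new bonds.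

What should such a change do to the barrier? The forecaster reasoned that the carbene would accept electron density from the triple bond, and that the barrier should respond to how electron-rich that bond would be. The forecaster argued that a saturated spacer would let the group act only by induction. It reasoned that the aryl ring and its fluorine would pull slightly on the density at C5 and C7. It expected the ethyl member to have the slightly lower barrier, but it judged the difference small enough to call the two barriers the same.

What follows is electronic energy at ωB97M-V/def2-TZVP on geometries from B3LYP-D3(BJ)/def2-SVP in the gas phase wherever nothing else is named, with each barrier counted from the separated molecules. The blind forecast that the two barriers would come out about the same does not hold: the barrier in electronic energy above the separated molecules at ωB97M-V/def2-TZVP//B3LYP-D3(BJ)/def2-SVP in the gas phase for the ethyl member, 11.1 kcal/mol, is lower than that for the 3-fluorophenyl member, 12.3 kcal/mol. Set side by side, the barrier in electronic energy above the separated molecules at ωB97M-V/def2-TZVP//B3LYP-D3(BJ)/def2-SVP in the gas phase of the ethyl member lies 1.2 kcal/mol below that of the 3-fluorophenyl member. On the size of that gap, the blind forecast of 0.5 kcal/mol for the gap between the two barriers in electronic energy above the separated molecules at ωB97M-V/def2-TZVP//B3LYP-D3(BJ)/def2-SVP in the gas phase came out 0.7 kcal/mol too small.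

What has to be known next is what each transition state looks like. Bond orders are Wiberg bond orders in the IAO basis, at B3LYP-D3(BJ)/def2-SVP. As for its place on the path, the transition state is early in both members. C2-C7 ends on the carbon beside the quaternary centre, and C2-C5 ends on the terminal carbon. How far has each bond come in each member, and how evenly do the two change? The two members are about the same in the mean share of their change in bond order that the two forming bonds have made, the share of its change in bond order that C2-C5 has made, the share of its change in bond order that C2-C7 has made and the synchronicity, all at the transition state.

Where does the step end? The reaction energy in electronic energy between the separate, relaxed molecules of the two sides at ωB97M-V/def2-TZVP//B3LYP-D3(BJ)/def2-SVP in the gas phase for the 3-fluorophenyl member, -51.0 kcal/mol, and that for the ethyl member, -51.2 kcal/mol, are about the same.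

One check remains: how far does the gap hang on the level? Energies taken at the level of the geometries give a second pair of barriers. The barrier in electronic energy above the separated molecules at B3LYP-D3(BJ)/def2-SVP in the gas phase for the 3-fluorophenyl member, 5.7 kcal/mol, is higher than that for the ethyl member, 4.2 kcal/mol.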